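The bonds that have to be made and broken are named by the labels of `FC(F)(F)O[C:1]([CH2:7][O:6][CH:8]=[CH2:4])=[CH2:3]>>FC(F)(F)O[C:1](=[CH2:7])[CH2:3][CH2:4][CH:8]=[O:6]`. As drawn, from left to right, this step is a Claisen-type [3,3]-sigmatropic rearrangement of an allyl vinyl or allyl aryl ether, sulfide or amine. C4-C3 forms and O6-C7 breaks. The reactant `[CH2:4]=[CH:8][O:6][CH2:7][C:1](=[CH2:3])OC(F)(F)F` is an open chain, with no ring as drawn, and its oxygen O6 links two carbon fragments. On one side stands a vinyl group: C8, bearing one hydrogen, is double-bonded to the methylene end C4. On the other side stands the methylene carbon C7, joined to C1, and C1 carries a double bond to the methylene end C3. C1 also bears the trifluoromethoxy group, the one substituent at the reacting atoms. Neither that group's oxygen nor its carbon is among the reacting atoms, and C3, C4, C7 and C8 otherwise bear hydrogen alone. Four further bonds change their order: C8-O6 rises to a double bond, C7-C1 rises to a double bond, C4-C8 drops to a single bond and C1-C3 drops to a single bond. At the saddle point the reacting atoms C1, C3, C4, C8, O6 and C7 form a ring of six atoms, in the shape of a boat. The product `[CH2:7]=[C:1]([CH2:3][CH2:4][CH:8]=[O:6])OC(F)(F)F` is again an open chain, and new in it is the carbon-carbon link C4-C3 between two methylene groups. C8 now ends the chain as an aldehyde carbon with O6 as its carbonyl oxygen, while C7 is a methylene end doubly bonded to C1, which still bears the trifluoromethoxy group. Electronic energies in the gas phase, barriers from the reactant at its lowest located minimum; both levels on geometries from B3LYP-D3(BJ)/def2-SVP. The barrier of this step: 35.6 kcal/mol at B3LYP/def2-SVP; 32.4 kcal/mol at B3LYP-D3(BJ)/def2-SVP; the move, -3.2 kcal/mol. That move has a median of -3.3 kcal/mol in its class (2,091 steps computed alike) and runs from -5.2 kcal/mol to -1.6 kcal/mol in eight of ten: this step lies inside that span. What to allow for on a next step of this class computed alike: 1.9 kcal/mol around the barrier at B3LYP/def2-SVP with the class's median added, as in eight of ten or more of these steps. For this step the sum is 32.3 kcal/mol and the barrier at B3LYP-D3(BJ)/def2-SVP 32.4 kcal/mol: 0.1 kcal/mol apart, within the allowance.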